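Notes to self, starting from the drawing: `C[Si](C)(C)/[CH:4]=[CH:3]\[CH:1]=[CH2:8].FC(F)[CH:6]=[O:5]>>C[Si](C)(C)[C@H:4]1[CH:3]=[CH:1][CH2:8][O:5][C@H:6]1C(F)F`. The trimethylsilyl group sits on C4, one end of the diene. The other end, C8, is a plain methylene end, and C3 and C1 are the inner carbons. In the aldehyde, C6 is the carbonyl carbon and carries the difluoromethyl group. O5 is the carbonyl oxygen.

The step drawn here, read from left to right, is a hetero-Diels-Alder reaction of a diene with a heterodienophile.

Two bonds form: C4-C6 and C8-O5. They close a six-membered ring of C4, C3, C1, C8, O5 and C6. C3-C1 rises to a double bond. C4-C3 drops to a single bond, C1-C8 drops to a single bond, and C6-O5 drops to a single bond.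

The forecaster reasoned that the difluoromethyl group would make C6 a good electrophile. It reasoned that the silyl group would raise the donor character of C4. It expected this matched polarization to lower the barrier. It also expected a cost in bringing the diene into its reactive conformation. For the far end of the step, the forecaster expected a clear run downhill. It thought the strong carbon-oxygen pi bond would hold the exothermicity back. It expected the difluoromethyl group to destabilise the aldehyde and so push the other way.

Now the climb itself. Unless the sentence names something else, read every energy as electronic energy at ωB97M-V/def2-TZVP on geometries from B3LYP-D3(BJ)/def2-SVP in the gas phase and every barrier as measured from the separated molecules. The calculation gives a 23.9 kcal/mol barrier in electronic energy above the separated molecules at ωB97M-V/def2-TZVP//B3LYP-D3(BJ)/def2-SVP in the gas phase. On the height of the climb, the blind forecast of 25.0 kcal/mol for the barrier in electronic energy above the separated molecules at ωB97M-V/def2-TZVP//B3LYP-D3(BJ)/def2-SVP in the gas phase was 1.1 kcal/mol too high, which counts as a hit.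

Next question: how much hangs on the method? With the saddle point and the minima on both sides kept as optimised at B3LYP-D3(BJ)/def2-SVP, the barrier in electronic energy above the separated molecules in the gas phase comes to 16.5 kcal/mol at B3LYP-D3(BJ)/def2-SVP, 23.7 kcal/mol at ωB97X-D/6-311+G(d,p), 25.9 kcal/mol at ωB97X-D/def2-TZVP and 23.9 kcal/mol at ωB97M-V/def2-TZVP. Two shifts go in my notes. With B3LYP-D3(BJ)/def2-SVP as the reference, ωB97X-D/6-311+G(d,p)//B3LYP-D3(BJ)/def2-SVP gives a barrier, counted from the separated molecules, that is 7.2 kcal/mol higher, in electronic energy in the gas phase. Likewise, with B3LYP-D3(BJ)/def2-SVP as the reference, ωB97X-D/def2-TZVP//B3LYP-D3(BJ)/def2-SVP gives a barrier, counted from the separated molecules, that is 9.4 kcal/mol higher, in electronic energy in the gas phase.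

Last, where the step leads. The step has a reaction energy of -33.3 kcal/mol in electronic energy between the minima at the two ends of the path at ωB97M-V/def2-TZVP//B3LYP-D3(BJ)/def2-SVP in the gas phase. The path shows a reaction energy of -31.6 kcal/mol in electronic energy between the minima at the two ends of the path at B3LYP-D3(BJ)/def2-SVP in the gas phase. The separated molecules give a reaction energy of -33.7 kcal/mol in electronic energy between the separate, relaxed molecules of the two sides at ωB97M-V/def2-TZVP//B3LYP-D3(BJ)/def2-SVP in the gas phase. The blind forecast of -21.0 kcal/mol for the reaction energy in electronic energy between the separate, relaxed molecules of the two sides at ωB97M-V/def2-TZVP//B3LYP-D3(BJ)/def2-SVP in the gas phase was 12.7 kcal/mol too high.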